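`N#CC/[C:4]([CH2:2]C#N)=[O+:7]/[O-:3]`

Two cyanomethyl groups sit on C4 of the carbonyl oxide in `N#CC/[C:4]([CH2:2]C#N)=[O+:7]/[O-:3]>>N#CC/[C:4](=[CH:2]/C#N)[O:7][OH:3]`. The step drawn here, read from left to right, is a 1,4-shift of a hydrogen from the syn alkyl group of a carbonyl oxide to its end oxygen. In the reactant, C4 is double-bonded to O7, which carries a formal positive charge and is joined by a single bond to O3, the end oxygen, with its formal negative charge. C2 is the methylene carbon of one cyanomethyl group: it is bonded to C4, to a cyano group and to two hydrogens, one of them H2. The C2-H2 bond breaks and the H2-O3 bond forms, while C2-C4 rises to a double bond and C4-O7 drops to a single bond. In the product `N#C/[CH:2]=[C:4](/CC#N)[O:7][OH:3]`, O3 bears the former H2 in a hydroperoxide group on C4, and C2 now bears the cyano group and one hydrogen. In this class one molecule passes through the saddle point; its barriers here are measured from the reactant at its lowest located minimum, at B3LYP-D3(BJ)/def2-SVP, gas phase, on that level's own geometries and harmonic frequencies. Zero-point energy is what a molecule's vibrations keep at absolute zero; a barrier takes in its change from starting point to saddle point. A correction of -2.4 kcal/mol leads from this step's barrier of 16.6 kcal/mol in electronic energy to 14.2 kcal/mol with zero-point energy. The class is counted over 52 steps: their median correction is -2.7 kcal/mol, and four in five of them fall between -3.1 kcal/mol and -2.4 kcal/mol; the step told here lies at the upper end of that range. Taking 2.7 kcal/mol off the electronic barrier of each of these steps gave the one with zero-point energy to within 0.4 kcal/mol in at least four cases in five: the margin to keep. Here: 16.6 kcal/mol less 2.7 kcal/mol leaves 13.9 kcal/mol, against 14.2 kcal/mol computed: 0.3 kcal/mol apart, inside the margin.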